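Take `COC(OC)/[N:9]=[CH:4]/[CH:3]=[C:7](/C)[CH3:2]>>COC(OC)[NH:9]/[CH:4]=[CH:3]\[C:7](C)=[CH2:2]` and ask which bonds have to be made and broken: H2-N9 has to be made, and H2-C2 has to be broken. The step drawn here, read from left to right, is a [1,5] sigmatropic shift of hydrogen from a methyl group, cis to the imine carbon and facing the lone pair of nitrogen, to the nitrogen of a 1-azadiene, giving a dienamine.

What do you have on the left? The molecule `COC(/N=C/C=C(C)C)OC` is an open chain in which N9, C4, C3, C7 and C2 follow one another, with double bonds at C4-N9 and C7-C3. Where is H2 at the start? It is one of the three hydrogens on C2, the methyl carbon. And what sits on the nitrogen? You find a dimethoxymethyl group there, joined to N9 through the carbon that holds both methoxy groups, and on the left N9 carries no hydrogen.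

Now the right side. The molecule `[CH2:2]=[C:7](C)/[CH:3]=[CH:4]\[NH:9]C(OC)OC` is again an open chain, and you find the former H2 on N9, which makes N9 a nitrogen with one hydrogen. What has become of C2? It is a methylene end with two hydrogens. What about the bonds along the chain? C4-N9 drops to a single bond, C3-C4 rises to a double bond, C7-C3 drops to a single bond, and C2-C7 rises to a double bond. As drawn, the new C3-C4 double bond has N9 and C7 cis to each other.

The class is one in which one molecule becomes another; everything here is at B3LYP-D3(BJ)/def2-SVP in the gas phase, the geometries and harmonic frequencies too; each reaction energy is the difference between the reactant and the product, each at its lowest located minimum: what the product side has, less what the reactant side has. For this step the calculation gives a reaction energy of 1.7 kcal/mol in electronic energy and of 2.5 kcal/mol with zero-point energy: its correction is +0.8 kcal/mol. The correction is a change in zero-point energy, the energy that every vibration keeps even at absolute zero: no molecule is gained or lost here, so the correction reflects stiffer or softer vibrations, not more or fewer of them. Class aside, over 14,077 computed steps in which one molecule becomes another, none larger than 26 non-hydrogen atoms, the correction has a median of 0.0 kcal/mol, and four in five lie between -0.9 kcal/mol and +1.8 kcal/mol; so a step of no known class is estimated by its electronic reaction energy unchanged, with 1.8 kcal/mol as the margin. Narrowed to this class (71 counted steps) the median correction is +0.9 kcal/mol and four in five fall between +0.8 kcal/mol and +1.2 kcal/mol; this step's own correction lies at the lower end of that range. To estimate the reaction energy with zero-point energy of a further step of this class, add 0.9 kcal/mol to its electronic reaction energy and allow 0.3 kcal/mol, that range's farthest reach from its median; a margin here is on the correction alone, not on the reaction energy's own accuracy. This step by the coarser rule: 1.7 kcal/mol unchanged, against 2.5 kcal/mol from the calculation, a gap of 0.8 kcal/mol, inside that rule's margin of 1.8 kcal/mol. The class's rule yields 1.7 kcal/mol plus 0.9 kcal/mol, that is 2.6 kcal/mol, and leaves 0.1 kcal/mol to the computed 2.5 kcal/mol: inside the class's margin of 0.3 kcal/mol; the nearer estimate is the class's.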